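What happens to the atoms in this step, and what does the calculation make of its energy?

Start with the groups at the reacting atoms in the reaction as drawn, `[CH2:1]=[NH+:5][CH2-:2].FC(F)[C:7]1=[CH:4]CCC1>>FC(F)[C@@:7]12CCC[C@@H:4]1[CH2:2][NH:5][CH2:1]2`. C7 carries a difluoromethyl group, and C4 carries one hydrogen. C1 and C2, the two ends of the other molecule, are methylene carbons, and N5 between them bears one hydrogen. As drawn, from left to right, this step is a 1,3-dipolar cycloaddition of an azomethine ylide to an alkene. The group on the reacting carbon of the ring sits under the dipole's middle atom, and the ring that holds the reacting double bond points away from that atom.

The left side holds two molecules. One is the ylide, an open chain of three heavy atoms with C1-N5 drawn double, a positive formal charge on N5 and a negative one on C2. The other is an alkene whose double bond C7-C4 lies in a five-membered carbon ring. Two bonds form: C1-C7 joins one end of the ylide to the alkene carbon with the difluoromethyl group, and C2-C4 joins the other end to the alkene carbon with the hydrogen. No pair of atoms loses its bond. C1-N5 drops to a single bond, and C7-C4 drops to a single bond. The right side holds one neutral molecule, in which a new five-membered ring of C7, C4, C2, N5 and C1 shares C7-C4 with the carbon ring. C7 and C4 are stereocentres there, each with the configuration drawn in `FC(F)[C@@]12CCC[C@@H]1CNC2`.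

Throughout this class two molecules become one; the geometries, the harmonic frequencies and the energies all come from one level, B3LYP-D3(BJ)/def2-SVP in the gas phase; each reaction energy is the difference between the separate, relaxed molecules of the two sides: what the product side has, less what the reactant side has. This step has an electronic reaction energy of -70.3 kcal/mol; with zero-point energy it stands at -63.7 kcal/mol: a correction of +6.6 kcal/mol. Every vibration keeps some energy even at absolute zero, its zero-point energy; one molecule made from two has more vibrations than the two had together. Taking every class together, over 22,029 computed steps in which two molecules become one, none larger than 28 non-hydrogen atoms, the median of the corrections is +4.5 kcal/mol and four in five fall between +3.4 kcal/mol and +5.6 kcal/mol; for a similar step of a class not counted here: add 4.5 kcal/mol to its electronic reaction energy; margin 1.1 kcal/mol. That margin comes from the classes counted, most of them cycloadditions, and holds less often outside them. Narrowed to this class (449 counted steps) the median correction is +5.2 kcal/mol and four in five fall between +4.6 kcal/mol and +6.3 kcal/mol; this step's own correction lies over that range. On a further step of the class the estimate of the reaction energy with zero-point energy is its electronic reaction energy plus 5.2 kcal/mol, give or take 1.1 kcal/mol, as far as that range reaches from the median; what the margin covers is the correction's spread, not the error of a reaction energy. Worked on this step, the rule by the count of molecules gives -65.8 kcal/mol; computed: -63.7 kcal/mol; 2.1 kcal/mol apart, outside the count's margin of 1.1 kcal/mol. With the class's median instead, -70.3 kcal/mol plus 5.2 kcal/mol makes -65.1 kcal/mol, 1.4 kcal/mol away from the computed -63.7 kcal/mol, outside the class's margin of 1.1 kcal/mol; on this step the class's rule is the closer of the two.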